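Across `N#Cc1cccc([S@:6](=O)[O:8][CH2:2][CH:7]=[CH2:9])c1>>N#Cc1cccc([S@@:6](=O)([CH2:9][CH:7]=[CH2:2])=[O:8])c1`, C9-S6 has to be made and C2-O8 has to be broken. As drawn, from left to right, this step is a [2,3] rearrangement of an allyl sulfinate to an allyl sulfone. What do you have on the left? The sulfinate has three groups on S6: a benzene ring, an unlabelled oxygen held by a double bond, and O8 held by a single bond. The benzene ring carries a cyano group meta to S6. From O8 the allyl chain runs to the methylene carbon C2, then to the methine carbon C7, and ends in the terminal methylene carbon C9, which has a double bond to C7. And on the right? In the sulfone, C9 is the methylene carbon bonded to S6, and C2 is now the terminal methylene carbon. C9-C7 drops to a single bond, C7-C2 rises to a double bond, and O8-S6 rises to a double bond. Which atoms take part at the saddle point? There S6, O8, C2, C7 and C9 form a ring of five atoms. Nothing was optimised in a solvent model: the gas-phase geometries are kept, and the energy in such a model is computed on them as they are; one level serves throughout, B3LYP-D3(BJ)/def2-SVP, and the energies are electronic; a barrier is counted from the reactant at its lowest located minimum. This step's barrier stands at 34.2 kcal/mol in the gas phase and at 32.8 kcal/mol in a conductor-like polarizable continuum model of toluene: the change of medium shifts the barrier by -1.4 kcal/mol. Taking the 96 counted steps of the class together, the median of the shifts is -1.7 kcal/mol, and -2.4 kcal/mol to -1.4 kcal/mol is the span of eight in ten; this step is one of the counted; it lies at the upper edge of that span. As for a further step of this class, the class's rule gives that step's barrier in the conductor-like model of toluene as the one in the gas phase less 1.7 kcal/mol; the margin that goes with the estimate is 0.7 kcal/mol, the farthest that the span runs from its median; that margin is on the change of medium alone. This step's barrier by the rule is 34.2 kcal/mol less 1.7 kcal/mol, which is 32.5 kcal/mol; in the conductor-like model of toluene the calculation finds 32.8 kcal/mol, a distance of 0.3 kcal/mol, inside the margin; without the 1.7 kcal/mol of the rule the gap is 1.4 kcal/mol.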